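The bonds that have to be made and broken are named by the labels of the drawn reaction: `CCC[CH-:2][S@@+:8](C)[C:5](C)(C)[CH3:3]>>CCC[CH2:2][S:8]C.C[C:5](C)=[CH2:3]`. As drawn, from left to right, this step is an alpha',beta elimination of a free sulfonium ylide over five centres, the ylide carbon taking the beta hydrogen, giving an alkene and a sulfide. H3-C2 is the new bond on the product side; H3-C3 and C5-S8 are gone. The reactant `CCC[CH-:2][S@@+:8](C)[C:5](C)(C)[CH3:3]` is a sulfonium ylide with a formal positive charge on S8 and a formal negative charge on the neighbouring carbon C2. Three carbons are bonded to S8: C2, a methyl carbon and C5. C2 carries one drawn hydrogen and a propyl chain. C5 is bonded to S8 and to three methyl carbons, and one of these is C3, which holds H3 among its three hydrogens. The drawing marks a configuration at S8, which bears three different carbon groups. On the product side stand two neutral molecules. The sulfide `CCC[CH2:2][S:8]C` is butyl methyl sulfide: H3 passes from C3 to C2, which becomes the methylene carbon of the butyl chain attached to S8. The alkene `[CH2:3]=[C:5](C)C` is isobutene, in which C3-C5 rises to a double bond; C3 is its terminal methylene carbon, and C5 carries the two methyl groups.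

Reaction energies are differences between the separate, relaxed molecules of the two sides; the energies are electronic, in the gas phase; the two levels differ in how the energy is computed, not in the structures: the geometries are those of B3LYP-D3(BJ)/def2-SVP. This step's reaction energy reads -32.8 kcal/mol at B3LYP-D3(BJ)/def2-SVP and -31.6 kcal/mol at B3LYP-D3(BJ)/def2-TZVP; that is a shift of +1.2 kcal/mol. In this class, with 62 steps counted, the median shift is +1.6 kcal/mol and eight of ten fall between +0.6 kcal/mol and +2.6 kcal/mol; this step, one of those counted, lies inside that span. With a further step of this class in hand, its reaction energy at B3LYP-D3(BJ)/def2-SVP plus 1.6 kcal/mol stands for the one at B3LYP-D3(BJ)/def2-TZVP; 1.0 kcal/mol is the margin, as far as that span reaches from the median; that margin is on the change of level alone; a margin of more than half the median (1.0 kcal/mol on 1.6 kcal/mol) leaves the sign of the shift settled in eight cases of ten and its size open between +0.6 kcal/mol and +2.6 kcal/mol: what carries over is which way, not how far. Applied to this step, the rule turns -32.8 kcal/mol into -31.2 kcal/mol (plus 1.6 kcal/mol); the value computed at B3LYP-D3(BJ)/def2-TZVP is -31.6 kcal/mol; the difference, 0.4 kcal/mol, is inside the margin; without the median shift the two values lie 1.2 kcal/mol apart.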